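`O=[C:5]1[CH:2]=[C:7](c2ccccc2)[C@H:8]1C1CC1>>O=[C:5]=[CH:2]/[C:7](c1ccccc1)=[CH:8]/C1CC1`

`O=[C:5]1[CH:2]=[C:7](c2ccccc2)[C@H:8]1C1OCCO1>>O=[C:5]=[CH:2]/[C:7](c1ccccc1)=[CH:8]/C1OCCO1`

One class holds both reactions shown: taken from left to right as drawn, either one is an electrocyclic ring opening of a cyclobutenone to a vinylketene.

The cyclopropyl member and the 1,3-dioxolan-2-yl member share the same framework: a phenyl group, a carbonyl oxygen and the four carbons C5, C2, C7 and C8. Each left-hand side is a cyclobutenone, with a four-membered ring of carbons. Around that ring, C5 carries the carbonyl oxygen, C2 is double-bonded to C7, C7 carries the phenyl group, and C8, which bears one hydrogen, is joined back to C5. Each right-hand side is an open-chain vinylketene. Its chain runs from the oxygen through C5, C2 and C7 to C8, with double bonds at C5-C2 and C7-C8 and a single bond at C2-C7. In both reactions the C5-C8 bond breaks and the ring is gone. C5-C2 rises to a double bond, C7-C8 rises to a double bond, and C2-C7 drops to a single bond.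

The one change from member to member is the group on C8. In the cyclopropyl member it is a three-membered ring of carbons. In the 1,3-dioxolan-2-yl member it is a five-membered ring of three carbons and two oxygens, attached through the carbon between the two oxygens. On the left-hand side the group sits on C8, a ring atom at one end of the C5-C8 bond that breaks. On the right-hand side it sits on the same atom, now the end of the chain and one carbon of the C7-C8 double bond.

Two reaction energies within 1.0 kcal/mol of each other are too close to call; otherwise the more negative one is named as the lower; both reaction energies are defined alike: the difference between the reactant and the product, each at its lowest located minimum, with the left-hand side subtracted; the reaction energies compared are electronic ones, from the single level B3LYP-D3(BJ)/def2-SVP; the structures of reactants and products were optimised once, in the gas phase, and both media use them.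

Taken in the gas phase, the reaction energy is 0.0 kcal/mol in the cyclopropyl member's case and 2.3 kcal/mol in the 1,3-dioxolan-2-yl member's: the cyclopropyl member is lower in reaction energy by 2.3 kcal/mol.

The reaction energies in a conductor-like polarizable continuum model of toluene are 1.3 kcal/mol (the cyclopropyl member) and 3.3 kcal/mol (the 1,3-dioxolan-2-yl member), so that the cyclopropyl member lies 2.0 kcal/mol lower.

Run the 1,3-dioxolan-2-yl member's reaction forwards and the cyclopropyl member's backwards, on paper: the energy of that exchange is the 1,3-dioxolan-2-yl member's reaction energy less the cyclopropyl member's.

The cyclopropyl member's reaction energy shifts by +1.3 kcal/mol between the gas phase and the conductor-like model of toluene; the 1,3-dioxolan-2-yl member's shifts by +1.0 kcal/mol; the difference between the two changes by 0.3 kcal/mol, from +2.3 kcal/mol to +2.0 kcal/mol.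

Within the class (275 counted pairs from 256 reactions), a pair's difference changes by a median of 0.3 kcal/mol, against 1.0 kcal/mol for a reaction energy alone, both as sizes; in eight pairs out of ten the change is 0.5 kcal/mol or less; a lower member can be named in the gas phase in 198 pairs: in the conductor-like model of toluene the same member is lower in 188, the other in none, and the call is too close in 10; that count includes this pair.

For a pair of the class that was not counted, the difference in the conductor-like model of toluene can be put equal to the one in the gas phase, a rule that is off by 0.5 kcal/mol or less eight times out of ten; in 188 of the 198 ranked pairs the lower member stays the same; one reaction energy alone shifts by 1.0 kcal/mol in the median, at least double the 0.3 kcal/mol of a difference; the counts compare one setting with the other and give no verdict on the continuum model.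

This pair's own difference changes by 0.3 kcal/mol between the two settings, within the rule's 0.5 kcal/mol; the ranking is the same both times: the cyclopropyl member lies lower in the gas phase and in the conductor-like model of toluene.

How often such an estimate holds was counted on some computed cases of the class; for further cases it may hold less often.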